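Before any numbers, look at what sits on the atoms that have to react. The alkene is `[CH2:7]=[C:9](C)S(C)(=O)=O`. Its C7 end is a bare methylene, and its C9 end carries a methyl group and a methyl sulfonyl group. The other partner is an aryl azide, here `N#Cc1cccc([N:8]=[N+:2]=[N-:1])c1`. The aryl ring is bonded straight to N8, and the chain runs on through N2, which is drawn with a formal positive charge, to the terminal N1, which is drawn with a formal negative charge.

Written out for the 3-cyanophenyl member, the reaction is `N#Cc1cccc([N:8]=[N+:2]=[N-:1])c1.CS(=O)(=O)[C:9](C)=[CH2:7]>>CS(=O)(=O)[C@@:9]1(C)[N:8](c2cccc(C#N)c2)[N:2]=[N:1][CH2:7]1`. Two bonds form, N8-C9 and N1-C7. At the transition state the reacting atoms form a ring of five atoms: N8, N2, N1, C7 and C9. In the same step C9-C7 drops to a single bond, and so does N8-N2. The drawn product keeps a double bond between N2 and N1, and the aryl ring stays on N8.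

All six members use this same alkene, and the one thing that changes is the group on N8. That group sits directly on a reacting nitrogen, so the change is close to the action. The members fall into three groups as drawn. The 4-fluorophenyl, 4-chlorophenyl and 4-cyanophenyl rings carry their substituent opposite the ring carbon bonded to N8. The 3-fluorophenyl and 3-cyanophenyl rings carry theirs with one ring atom between the carbon that bears it and the carbon bonded to N8. The pentafluorophenyl ring, `[N-:1]=[N+:2]=[N:8]c1c(F)c(F)c(F)c(F)c1F`, has fluorine on all five remaining ring carbons. Two of those fluorines flank the carbon bonded to N8.

From these structures alone, a forecaster ranked the six. The forecaster reasoned that the azide would act as the electron-rich partner and the alkene as the electron-poor one. It reasoned that the barrier should climb as the aryl ring left less electron density on the azide. The forecaster expected that the 4-fluorophenyl member would have the lowest barrier, since its fluorine should push density back toward the azide and offset its own pull. The 4-chlorophenyl member should come next, with less given back and a little more pull. The 3-fluorophenyl member should stand above that, since its fluorine was expected to pull with nothing returned. The forecaster judged that the cyano groups would be much stronger acceptors. The 4-cyanophenyl member should be harder than the 3-cyanophenyl member, since the para group should also drain the N8 lone pair directly. The forecaster expected that the pentafluorophenyl member would have the highest barrier, since its fluorines should deplete the azide the most.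

Time to put energies on all this. Unless the sentence names something else, read every energy as electronic energy at ωB97M-V/def2-TZVP on geometries from B3LYP-D3(BJ)/def2-SVP in the gas phase and every barrier as measured from the separated molecules.

The barriers come next. The blind forecast that the barriers would rise in the order the 4-fluorophenyl member, the 4-chlorophenyl member, the 3-fluorophenyl member, the 3-cyanophenyl member, the 4-cyanophenyl member and the pentafluorophenyl member does not hold: in rising order of the barrier in electronic energy above the separated molecules at ωB97M-V/def2-TZVP//B3LYP-D3(BJ)/def2-SVP in the gas phase: the pentafluorophenyl member, 13.8 kcal/mol; the 3-cyanophenyl member, 17.4 kcal/mol, and the 4-fluorophenyl member, 17.6 kcal/mol, and the 4-chlorophenyl member, 18.0 kcal/mol, and the 4-cyanophenyl member, 18.0 kcal/mol, and the 3-fluorophenyl member, 18.4 kcal/mol, about the same. The series covers a range of 4.6 kcal/mol between the lowest and the highest value of the barrier in electronic energy above the separated molecules at ωB97M-V/def2-TZVP//B3LYP-D3(BJ)/def2-SVP in the gas phase in the series.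

A chemist planning a synthesis also asks how much the ring closure pays back once it is done. In rising order of the reaction energy in electronic energy between the separate, relaxed molecules of the two sides at ωB97M-V/def2-TZVP//B3LYP-D3(BJ)/def2-SVP in the gas phase: the pentafluorophenyl member, -32.2 kcal/mol; the 3-cyanophenyl member, -30.2 kcal/mol, and the 4-chlorophenyl member, -30.2 kcal/mol, and the 4-cyanophenyl member, -30.1 kcal/mol, and the 4-fluorophenyl member, -30.1 kcal/mol, and the 3-fluorophenyl member, -30.0 kcal/mol, about the same.

Then the transition state itself, and how far each new bond has got when the top is reached. Bond orders are Wiberg bond orders in the IAO basis, at B3LYP-D3(BJ)/def2-SVP. The transition state is early in all six members.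

Take one ring with a single cyano group and the ring with the most substituents. For the 3-cyanophenyl ring, N8-C9 has made 32% of its change in bond order at the transition state of the 3-cyanophenyl member, and N1-C7 has made 45% of its change in bond order. For the pentafluorophenyl ring, N8-C9 has made 32% of its change in bond order at the transition state of the pentafluorophenyl member, and N1-C7 has made 46% of its change in bond order. Back at the 4-fluorophenyl ring, the two forming bonds have made 38% of their change in bond order on average at the transition state of the 4-fluorophenyl member, and for the 3-fluorophenyl ring, the two forming bonds have made 39% of their change in bond order on average at the transition state of the 3-fluorophenyl member.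

One gauge remains: how evenly the bonds change on the way to the top. The 3-cyanophenyl member has a synchronicity of 0.83 at the transition state of the 3-cyanophenyl member, the 4-fluorophenyl member has a synchronicity of 0.83 at the transition state of the 4-fluorophenyl member, and the pentafluorophenyl member has a synchronicity of 0.83 at the transition state of the pentafluorophenyl member.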